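`[Pd+:5](<-[P:3](C)(C)C)([c:6]1c(C(Nc2ccc3c(cccc3)n2)=O)cnn1-c1ccccc1)<-[OH:4][B-:2](O)([c:1]1ccc(F)cc1)O`

Next to Pd5 sit a phosphorus donor, P3, a pyrazole ring attached through its carbon C6, and the hydroxyl oxygen O4 of a boronate, and the step reads `[Pd+:5](<-[P:3](C)(C)C)([c:6]1c(C(Nc2ccc3c(cccc3)n2)=O)cnn1-c1ccccc1)<-[OH:4][B-:2](O)([c:1]1ccc(F)cc1)O>>[Pd:5](<-[P:3](C)(C)C)([c:6]1n(ncc1C(=O)Nc1ccc2c(n1)cccc2)-c1ccccc1)(<-[OH:4][B:2](O)O)[c:1]1ccc(F)cc1`. P3 belongs to trimethylphosphine. The source of both geometries and energies is OrbMol v2 (a neural network potential). The pyrazole ring carries a phenyl group on the nitrogen beside C6, and on the carbon at the other side of C6 it carries an amide, whose nitrogen holds a quinoline ring at the carbon beside the quinoline nitrogen. Neither the amide nor the quinoline touches the metal in the drawing. B2 holds O4, two further hydroxyl groups and a para-fluorophenyl ring through C1, and the drawing marks a positive charge on Pd5 and a negative one on B2. At the start C1 is bound to B2 and already reaches the fourth site on Pd5. The step is an aryl transfer from boron to palladium (a transmetalation). The group on the move is the fluorophenyl ring, while the pyrazole, the phosphine and O4 all stay attached to Pd5. In the end form both charges have gone, B2 holds its three oxygens alone, and the boron fragment, now boric acid, stays on the metal through O4. Pd5-C1 forms and C1-B2 breaks.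

The drawing leaves several things open. Which groups face each other across Pd5 as the ring moves over? How far has C1 got from B2 when the saddle point is reached, and how far toward Pd5? Does B2 already resemble boric acid there? What happens to the angle between the two carbons on the metal, and do the other bonds to Pd5 take part? And what does the passage cost in energy?

At the saddle point C1 stands opposite P3, and O4 opposite C6. Pd5-C1 is 2.31 Å at the start, 2.15 Å in the transition structure and 2.03 Å at the end. At the start C1-B2 is 1.66 Å, at the transition state 1.95 Å. At the start the total of the angles between the oxygens at B2 is 329°, at the transition state 340°, at the end 360°. At the start the angle C6-Pd5-C1 is 103°, at the transition state 92°, at the end 84°. At the start Pd5-C6 is 1.97 Å, at the saddle point 1.97 Å, at the end 1.96 Å. Pd5-O4 is 2.09 Å at the start and 2.12 Å at the saddle point, and Pd5-P3 is 2.28 Å at the saddle, against 2.24 Å at the start and 2.37 Å at the end. The potential mimics ωB97M-V with def2-TZVPD. That leaves the energy question. The scale is gas-phase electronic energy, from the starting form. The transfer takes a climb of 7.5 kcal/mol to the saddle point. The path began from a single initial conformer. The second minimum sits 10.9 kcal/mol below the first. The profile then holds a return barrier of 18.4 kcal/mol. Only this step of the coupling was computed, starting from the bound boronate.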